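In `c1cc(ccc1Oc1c[c:4]c(N(C(=O)c2cccc(OC)c2)C[CH:7]=[CH2:3])c(O)c1)O>>c1(Oc2ccc(cc2)O)cc(O)c2N(C(c3cc(ccc3)OC)=O)C[C@@H:7]([CH2:3])[c:4]2c1` I have to make C7-C4, and I have no bond to break. C3-C7 becomes a single bond. In kind, the step is a five-membered ring closure by an aryl radical on an allyl group.

Now I read the reacting atoms. C4 is the radical carbon of the ring and bears no hydrogen. Its ring neighbour carries the nitrogen. That nitrogen also bears the allyl group and the benzoyl group with its methoxy substituent. The other ring neighbour of that nitrogen-bearing carbon carries a hydroxyl group. C7 is the inner alkene carbon, bonded to the methylene group on nitrogen. C3 is the outer alkene carbon. So C4 bonds to the inner carbon, and in the product C3 is a radical methylene group outside the new ring.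

I have four questions. How close are C7 and C4 in the transition structure? How stretched is C3-C7 there? How high does the barrier lie? Where does the energy of the product lie?

I begin with the double bond. The reactant has a C3-C7 separation of 1.32 Å at the path's start. Next comes the saddle point, where I find C7-C4 measuring 2.33 Å in the transition structure and C3-C7 at 1.34 Å in the transition structure. The closed ring has C7-C4 measuring 1.51 Å at the path's product end and C3-C7 at 1.48 Å at the path's end.

That settles the geometry, and I turn to the energies. For these, the scale is gas-phase electronic energy, from the path's first minimum. Structures and energies rest on OrbMol v2 (a neural network potential). This step has a barrier of 2.0 kcal/mol. I finish with a reaction energy that comes to -37.8 kcal/mol between the path's two minima. The path began from a single starting conformer. The potential approximates ωB97M-V/def2-TZVPD.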